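In `C[S@@:5]([CH2:8][CH3:4])=[N:3]S(=O)(=O)c1ncco1>>[CH2:4]=[CH2:8].C[S:5][NH:3]S(=O)(=O)c1ncco1` the bond H4-N3 has to be made, and the bonds H4-C4 and C8-S5 have to be broken.

As drawn, from left to right, this step is a syn elimination of a sulfilimine over five centres, the nitrogen taking the beta hydrogen, giving an alkene and a sulfenamide.

What is the molecule on the left? It is a sulfilimine whose sulfur, S5, bears a methyl group and an ethyl group and is a stereocentre as drawn. A double bond joins S5 to N3. N3 bears a sulfonyl group and no hydrogen, and that sulfonyl group is bonded to an oxazole ring at the carbon between the ring nitrogen and the ring oxygen.

Where do the reacting atoms lie in it? C8 is the methylene carbon of the ethyl group, and C4 is the methyl end of that group, with H4 as one of its three hydrogens. The atoms N3, S5, C8, C4 and H4 form an open chain, and its two ends are the atoms of the new bond.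

What stands on the right? There are two molecules. One is ethene, built from C4 and C8, each with two hydrogens, and here C4-C8 rises to a double bond. The other is the sulfenamide, with the methyl group on S5 and the sulfonyl group on N3. Its sulfur-nitrogen bond is drawn single, and S5 is no stereocentre in this drawing.

Does any atom bear a formal charge? None does as drawn, on either side.

Geometries, harmonic frequencies and energies are all computed at B3LYP-D3(BJ)/def2-SVP in the gas phase; the class is one in which one molecule becomes two; the two reaction energies told here are taken between the separate, relaxed molecules of the two sides, as the product side's energy less the reactant side's; 298.15 K, every species an ideal gas at 1 atm. The electronic reaction energy of this step, 5.6 kcal/mol, becomes -8.8 kcal/mol in free energy: the correction amounts to -14.4 kcal/mol. -12.2 kcal/mol is the entropy term by itself: splitting one molecule into two trades vibration for translation and rotation; the rest of the correction, -2.2 kcal/mol, is zero-point energy and thermal enthalpy.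

Leaving the class aside and counting all 8,144 computed steps in which one molecule becomes two, none larger than 24 non-hydrogen atoms, the corrections have their median at -15.1 kcal/mol; -17.1 kcal/mol to -13.3 kcal/mol holds four in five; for a step whose class is not counted, that gives: electronic reaction energy less 15.1 kcal/mol, margin 2.0 kcal/mol. That margin comes from the steps counted, most of which lose a small molecule, and does not hold for every class: many steps that split a molecule take off about 18 kcal/mol. Among 39 counted steps of this class the median correction is -14.2 kcal/mol; -15.4 kcal/mol to -13.5 kcal/mol holds four in five; the step told here stands inside that range. On a further step of the class the estimate of the reaction energy in free energy is its electronic reaction energy less 14.2 kcal/mol, give or take 1.2 kcal/mol, that range's farthest reach from its median; both margins are on the correction between the two kinds of energy, neither on the level's own error.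

Worked on this step, the rule by the count of molecules gives -9.5 kcal/mol; computed: -8.8 kcal/mol; 0.7 kcal/mol apart, inside the count's margin of 2.0 kcal/mol. With the class known, 5.6 kcal/mol less 14.2 kcal/mol comes to -8.6 kcal/mol, which leaves 0.2 kcal/mol to the computed -8.8 kcal/mol, inside the class's margin of 1.2 kcal/mol; of the two the class's rule lands nearer.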